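`C[CH2:4]CC(N)(O)[C:6](=O)[OH:2]`

The bonds to ask about are C4-C6, O2-H4, C4-H4 and C6-O2, in the reaction `C[CH2:4]CC(N)(O)[C:6](=O)[OH:2]>>C[CH:4]1CC(N)(O)[C:6]1=O.[OH2:2]`. The steps classed with this one are steps that start from one molecule, taken from two public data sets and computed anew; they share one pattern of bonds with it: a carbon-carbon bond forms, a hydrogen-oxygen bond forms, a carbon-hydrogen bond breaks and a carbon-oxygen bond breaks. In the steps of one class the same bonds change and the same ones share an atom; the members have at most 10 non-hydrogen atoms.

What is the starting molecule? It is a carboxylic acid on an unbranched chain of five carbons. C6 is the acid carbon, with a double bond to its carbonyl oxygen and a single bond to the hydroxyl oxygen O2. The carbon next to C6 bears an amino group and a hydroxy group, and a methylene group links that carbon to C4. C4 is itself a methylene carbon: it bears H4, a second hydrogen and the terminal methyl group.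

Which atoms meet? C4 and C6 stand apart in the chain, with two carbons between them. C4-C6 forms and C6-O2 breaks, so C6 exchanges O2 for C4. C4-H4 breaks and O2-H4 forms, so H4 passes from carbon to oxygen. At the saddle point the reacting atoms C4, H4, O2 and C6 form a ring of four atoms.

What comes out? Two molecules do: water `[OH2:2]`, made of O2, its own hydrogen and H4, and `C[CH:4]1CC(N)(O)[C:6]1=O`, a cyclobutanone whose four-membered ring is new. C6 is now the ring's carbonyl carbon, and C4 bears the methyl group and one hydrogen.

Geometries from B3LYP-D3(BJ)/def2-SVP; on them electronic energies in the gas phase, barriers from the minimum at the reactant end of the path.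

The barrier of this step: 90.2 kcal/mol at B3LYP/def2-SVP; 89.1 kcal/mol at B3LYP-D3(BJ)/def2-SVP; the move, -1.1 kcal/mol. Of its class 37 steps are computed alike: for them that move has a median of -0.8 kcal/mol, and eight of ten lie between -1.6 kcal/mol and -0.3 kcal/mol: this step lies inside that span. For a next step of this class computed alike, add the class's median to its barrier at B3LYP/def2-SVP and allow 0.8 kcal/mol either way for the barrier at B3LYP-D3(BJ)/def2-SVP: it held in eight of ten or more of these steps. Taken as it is, this step's barrier at B3LYP/def2-SVP misses the one at B3LYP-D3(BJ)/def2-SVP by 1.1 kcal/mol; the sum with the median, 89.4 kcal/mol, is 0.3 kcal/mol off, within the allowance. The 37 steps counted include this step.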